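Let us read the drawing before anything else. The reactant is `C[C:4](N)(C[CH:8]=[CH2:6])[CH2:2][CH3:7]`. C4 is a carbon without hydrogen: it bears a methyl group, an amino group, the ethyl arm made of C2 and C7, and a methylene group that ties it to C8. C8 and C6 are the two carbons of a terminal double bond. H7 is one of the hydrogens on C7, the methyl end of the ethyl arm.

The products are `C[C:4]1(N)C[CH:8]1[CH3:6]` and `[CH2:7]=[CH2:2]`. Between the two drawings C4-C2 breaks and C7-H7 breaks. C6-H7 forms, and C4-C8 forms, which closes a three-membered ring. C2-C7 rises to a double bond, and C8-C6 drops to a single bond. At the transition state the reacting atoms form a ring of six atoms.

What would one expect from the structures alone? The forecaster reasoned that an unactivated carbon-carbon single bond has to be cleaved with no polar assistance. It thought that C8 would have to come within bonding distance of C4 over a single methylene group, a tight arrangement. The forecaster judged that the amino group and the full substitution at C4 would help only a little, so it expected a very high barrier. It expected the heavy-atom cleavage to run ahead, with C4-C2 strongly stretched. The forecaster pictured H7 roughly in the middle between C7 and C6, so C4-C2 should be further along than C6-H7.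

Bond orders (Wiberg, IAO basis) and IAO charges are ours, at B3LYP-D3(BJ)/def2-SVP on the geometries of the RGD1 data set. The saddle point and the energies are that set's own: electronic energies at B3LYP-D3/TZVP in the gas phase, each side as the set optimised it, each molecule on its own. The set assigned the saddle point to this reaction with a trained classifier, and it reports no path followed from it at a DFT level.

We look at the geometry of the six-atom ring, where the optimised structure has 1.38 Å for C6-H7 and 2.20 Å for C4-C8 and 1.41 Å for C7-H7 and 2.53 Å for C4-C2 at the transition state. On the hydrogen's new bond: the forecast of 1.45 Å for C6-H7 was 0.07 Å too long, which counts as a hit. The forecast of 2.25 Å for C4-C2 was 0.28 Å too short.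

How far has each bond come? For the hydrogen between its two carbons, at the transition state, C7-H7 and C6-H7 are about equally far along. Around C4, C4-C2 is further along than C4-C8 at the transition state. Setting the cleavage against the hydrogen transfer, the blind forecast that C4-C2 would be further along than C6-H7 at the transition state stays open: the calculation does not settle it. As to where the whole picture stands, the saddle point is central.

Now the energies. The calculation finds a barrier above the reactant that comes to 88.6 kcal/mol. The blind forecast of 95.0 kcal/mol for the barrier was 6.4 kcal/mol too high. Comparing the two sides, we have a reaction energy that comes to 29.7 kcal/mol. For the way back there is a reverse barrier of 59.0 kcal/mol above the separate products.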